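The structures as drawn already say which groups stand on the reacting atoms. In the azide `Fc1ccc([N:3]=[N+:7]=[N-:5])cc1`, N3 carries the para-fluorophenyl ring, N7 is the central nitrogen with the formal positive charge, and N5 is the terminal nitrogen with the formal negative charge. In the alkene `C/[CH:6]=[CH:8]\OC(F)(F)F`, C6 carries the methyl group and C8 carries the trifluoromethoxy group. The whole step reads `Fc1ccc([N:3]=[N+:7]=[N-:5])cc1.C/[CH:6]=[CH:8]\OC(F)(F)F>>C[C@@H:6]1[N:5]=[N:7][N:3](c2ccc(F)cc2)[C@@H:8]1OC(F)(F)F`.

The step drawn here, read from left to right, is a 1,3-dipolar cycloaddition of an azide to an alkene.

Two bonds form, N3-C8 and N5-C6, so the nitrogen with the aryl ring is joined to the carbon with the trifluoromethoxy group, and the terminal nitrogen to the carbon with the methyl group. N3-N7 and C8-C6 each drop to a single bond. The drawn product holds a five-membered ring of N3, N7, N5, C6 and C8. At the saddle point, the reacting atoms form a ring of five atoms.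

The saddle point and the minima on both sides were optimised at B3LYP-D3(BJ)/def2-SVP, and every other level enters as a single point on those geometries. How high is the barrier at the level of the optimisation? What does each of the other levels give for this one saddle point? And how far does each figure stand from the first?

The setting, unless another is named: electronic energy, B3LYP-D3(BJ)/def2-SVP, the gas phase, with a barrier measured from the separated molecules. The starting figure for this step is a barrier of 14.4 kcal/mol in electronic energy above the separated molecules at B3LYP-D3(BJ)/def2-SVP in the gas phase. The dispersion-corrected series has one other member, which gives a barrier of 12.5 kcal/mol in electronic energy above the separated molecules at B3LYP-D3(BJ)/6-31G(d)//B3LYP-D3(BJ)/def2-SVP in the gas phase. The uncorrected series opens with a barrier of 22.5 kcal/mol in electronic energy above the separated molecules at B3LYP/def2-SVP//B3LYP-D3(BJ)/def2-SVP in the gas phase. Its second member brings a barrier of 20.6 kcal/mol in electronic energy above the separated molecules at B3LYP/6-31G(d)//B3LYP-D3(BJ)/def2-SVP in the gas phase. The remaining two levels share a basis set. One of them assigns a barrier of 23.9 kcal/mol in electronic energy above the separated molecules at M06-2X/def2-TZVP//B3LYP-D3(BJ)/def2-SVP in the gas phase. The other assigns a barrier of 20.8 kcal/mol in electronic energy above the separated molecules at ωB97M-V/def2-TZVP//B3LYP-D3(BJ)/def2-SVP in the gas phase.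

The ring product `C[C@@H]1N=NN(c2ccc(F)cc2)[C@@H]1OC(F)(F)F` stands on the far side of the saddle point, and the same levels can be asked where they place it. The level of the optimisation has a reaction energy of -30.2 kcal/mol in electronic energy between the separate, relaxed molecules of the two sides at B3LYP-D3(BJ)/def2-SVP in the gas phase. The other dispersion-corrected member has a reaction energy of -32.3 kcal/mol in electronic energy between the separate, relaxed molecules of the two sides at B3LYP-D3(BJ)/6-31G(d)//B3LYP-D3(BJ)/def2-SVP in the gas phase. The uncorrected series assigns a reaction energy of -22.3 kcal/mol in electronic energy between the separate, relaxed molecules of the two sides at B3LYP/def2-SVP//B3LYP-D3(BJ)/def2-SVP in the gas phase, then a reaction energy of -24.4 kcal/mol in electronic energy between the separate, relaxed molecules of the two sides at B3LYP/6-31G(d)//B3LYP-D3(BJ)/def2-SVP in the gas phase. The last pair of levels gives a reaction energy of -28.9 kcal/mol in electronic energy between the separate, relaxed molecules of the two sides at M06-2X/def2-TZVP//B3LYP-D3(BJ)/def2-SVP in the gas phase, then a reaction energy of -33.1 kcal/mol in electronic energy between the separate, relaxed molecules of the two sides at ωB97M-V/def2-TZVP//B3LYP-D3(BJ)/def2-SVP in the gas phase.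

How far, then, does each barrier stand from the one at the level of the optimisation? The levels come in the same order as before. For the other dispersion-corrected member, in electronic energy in the gas phase, the change from B3LYP-D3(BJ)/def2-SVP to B3LYP-D3(BJ)/6-31G(d)//B3LYP-D3(BJ)/def2-SVP lowers the barrier, counted from the separated molecules, by 1.9 kcal/mol. For the opening member of the uncorrected series, in electronic energy in the gas phase, the change from B3LYP-D3(BJ)/def2-SVP to B3LYP/def2-SVP//B3LYP-D3(BJ)/def2-SVP raises the barrier, counted from the separated molecules, by 8.1 kcal/mol. For its partner, in electronic energy in the gas phase, the change from B3LYP-D3(BJ)/def2-SVP to B3LYP/6-31G(d)//B3LYP-D3(BJ)/def2-SVP raises the barrier, counted from the separated molecules, by 6.2 kcal/mol. Turning to the last pair, in electronic energy in the gas phase, the change from B3LYP-D3(BJ)/def2-SVP to M06-2X/def2-TZVP//B3LYP-D3(BJ)/def2-SVP raises the barrier, counted from the separated molecules, by 9.5 kcal/mol. Finally, in electronic energy in the gas phase, the change from B3LYP-D3(BJ)/def2-SVP to ωB97M-V/def2-TZVP//B3LYP-D3(BJ)/def2-SVP raises the barrier, counted from the separated molecules, by 6.4 kcal/mol.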